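In `N#CC[N:7]=[N+:6]=[N-:8].c1ccc([C:9]#[CH:1])nc1>>N#CC[n:7]1[n:6][n:8][c:9](-c2ccccn2)[cH:1]1`, the bonds that have to be made are N7-C1 and N8-C9, and no bond has to be broken outright; what changes beyond those two is the order of N6-N7, of N6-N8 and of C1-C9. The two partners are the organic azide `N#CCN=[N+]=[N-]` and the terminal alkyne `C#Cc1ccccn1`, and the product is the triazole `N#CCn1cc(-c2ccccn2)nn1`, which carries the substituents of both. As drawn, from left to right, this step is a 1,3-dipolar cycloaddition of an azide to an alkyne.

Take the azide. Its three nitrogens form a chain as drawn: N7 carries the substituent, N6 stands in the middle with a formal positive charge, and N8 is the open end of the chain with a formal negative charge. The substituent on N7 is a cyanomethyl group, a methylene joined on one side to N7 and on the other to a cyano group. No bond of the cyano group stands among those that change.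

Now the alkyne. C1 and C9 are the two carbons of its triple bond. C1 is the end of the alkyne and carries one hydrogen. C9 carries a pyridine ring, attached through the ring carbon next to the ring nitrogen, and that nitrogen stands two bonds from C9.

The pairing as drawn joins the substituted end of the azide chain to the hydrogen-bearing carbon through N7-C1, and the open end of the chain to the pyridine-bearing carbon through N8-C9. In the product the five ring atoms run N7, N6, N8, C9, C1 and back to N7. C1 stands between the two substituted ring atoms, N7 and C9, and keeps its hydrogen, while N6 and N8 carry no substituent. As drawn, N6-N8 is a double bond in the azide and C1-C9 a triple bond in the alkyne, and in the product both are bonds of the new ring. The formal charges of the azide are absent from the product as drawn. The pyridine ring stands on C9 in the product, and the cyano group stands on the methylene attached to N7.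

A bond's progress is the share made of its change in Wiberg bond order from end to end of the path; the energies, electronic, in the gas phase, at B3LYP-D3(BJ)/def2-SVP, count from the complex of the two partners. 19.7 kcal/mol up to the saddle point, -73.5 kcal/mol from end to end of the path. The saddle point in numbers: N7-C1 2.16 Å (bond order 0.29) and N8-C9 2.26 Å (bond order 0.26). The 145 steps of its class, computed alike, have a median of 22% for how far the two forming bonds have come at the saddle point, and eight of ten lie between 21% and 24%; here it is 21% on the mean: this step lies at the lower edge of that span, within a point of its end. Cut in two at their median reaction energy, -66.6 kcal/mol, these steps stand so: the more downhill half has its saddle points at a median of 21%, the other half at 22%: within a point of each other: in this class the two halves do not part; this step is of the more downhill half. Three classes computed alike, in the order of their median reaction energies, each with that median and with the median of how far the bonds have come at its saddle points: this step's own class, 145 steps: -66.6 kcal/mol, 22%; 415 steps of the kind a 1,3-dipolar cycloaddition of a nitrone to an alkene: -20.9 kcal/mol, 39%; 143 steps of the kind a [2+2] cycloreversion of a beta-lactone to a ketene and a carbonyl compound: +25.4 kcal/mol, 62%. Eight of ten or more of the steps of this step's class keep within 2 points of its median; allow for as much on a next step of the class.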